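Read off the drawing, `C1CN(CC[N:6]1C[C@@H]1CC=C(CC1)c1ccccc1)c1ccccn1.C[CH2:7][Br:5]>>C1[N+:6](CCN(C1)c1ccccn1)([CH2:7]C)C[C@H]1CCC(=CC1)c1ccccc1.[Br-:5]` has N6 of the substrate bonded to three carbons: two methylene groups of its ring and the methylene that links it to the ring carrying the phenyl group. A pyridine ring stands on the other nitrogen of the ring that holds N6. In the bromoethane, C7 bears a methyl group and Br5. In the product, N6 carries four carbons and a formal positive charge, and Br5 stands alone as bromide. What happens here is an SN2 attack on an alkyl halide by a tertiary amine. N6-C7 forms and C7-Br5 breaks.

How high is the barrier of this step? What becomes of that figure when the kind of energy changes, and when the count is taken from another zero?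

For what follows, barriers count from the separate molecules, in gas-phase electronic energy, except where stated. The origin of the energies and geometries is OrbMol v2 (a neural network potential). This step has a 23.9 kcal/mol barrier in electronic energy above the separated molecules. A single initial conformer lies behind the barrier.

The next kind of energy here is free energy. In the treatment of low modes after Grimme, each vibration's entropy lies between that of a harmonic oscillator and that of a free rotor, the softer vibrations lying closer to the rotor, while zero-point energy and enthalpy stay harmonic. The same saddle point carries a 38.7 kcal/mol barrier in free energy (Grimme's treatment of low modes, 1 atm and 298 K) above the separated molecules. Free energy in place of electronic energy raises the barrier from the isolated molecules by 14.8 kcal/mol.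

From where is the barrier counted? Two partners allow a second zero beside the separated molecules: the minimum that they form together. The step then has a 28.6 kcal/mol barrier in electronic energy above the complex of both partners. Counting from the two partners' complex instead of the separate molecules adds 4.7 kcal/mol to the electronic barrier. Beside it stands a 30.9 kcal/mol barrier in free energy above the complex of the two partners. The potential mimics ωB97M-V/def2-TZVPD.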